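The forecaster could see the two structures, the bonds that change, the level of theory and the medium. It could see no number of the calculation, neither an energy nor a length. The step as drawn is `CN=[C:5]=[N:6]C.O=[N+]([O-])c1cccc([C:9](=[O:3])[OH:7])c1>>C/N=[C:5](/[NH:6]C)[O:3][C:9](c1cccc([N+](=O)[O-])c1)=[O:7]`. As drawn, from left to right, this step is an addition of a carboxylic acid to a carbodiimide over a ring of six, giving the O-acylisourea. Partner A is `CN=[C:5]=[N:6]C`, which bears C5 and N6, and partner B is `[O:3]=[C:9]([OH:7])c1cccc([N+](=O)[O-])c1`, which bears H7, O3, O7 and C9.

What does the drawing settle? In partner A, C5 stands between two nitrogens and is double-bonded to both of them. In partner B, the acid group on the ring carries O3 as its carbonyl oxygen and O7 as its hydroxyl oxygen, and O7 bears H7. Two bonds form and one breaks: C5-O3 and N6-H7 form, and O7-H7 breaks. In the drawn product C9-O7 has risen to a double bond, O3-C9 has dropped to a single bond, and N6-C5 has dropped to a single bond.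

How high should the barrier be? The forecaster judged C5 a strong electrophile and O3 a weak neutral nucleophile. It reasoned that this pairing would leave an electronic barrier to cross, and it argued that joining two molecules would add an entropic penalty in free energy. The forecaster thought the meta nitro group should make the proton easier to give up, and it thought the group should slightly weaken O3 as a donor. It guessed a single figure for the barrier from these considerations.

What should the saddle point look like? The forecaster pictured one cyclic event coupling the proton transfer to the carbon-oxygen bond formation. The forecaster reasoned that the proton transfer should run a little ahead, since the acid would already be in contact with N6 in the encounter complex. It expected O7-H7 to be stretched but unbroken, and it expected C5-O3 to be still long. The forecaster concluded that both bond changes should be comparably advanced, and that the transition state should be central.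

How high is the climb in the calculation? What follows is free energy (harmonic, 1 M) at ωB97M-V/def2-TZVP on geometries from B3LYP-D3(BJ)/def2-SVP in the gas phase wherever nothing else is named, with each barrier counted from the separated molecules. Over the step as a whole the calculation gives a reaction energy of -6.2 kcal/mol in free energy (harmonic, 1 M) between the separate, relaxed molecules of the two sides at ωB97M-V/def2-TZVP//B3LYP-D3(BJ)/def2-SVP in the gas phase. The saddle point between the two sides has a single imaginary frequency of 272i cm-1. The climb comes out as a barrier of 12.5 kcal/mol in free energy (harmonic, 1 M) above the separated molecules at ωB97M-V/def2-TZVP//B3LYP-D3(BJ)/def2-SVP in the gas phase. The blind forecast of 26.0 kcal/mol for the barrier in free energy (harmonic, 1 M) above the separated molecules at ωB97M-V/def2-TZVP//B3LYP-D3(BJ)/def2-SVP in the gas phase came out 13.5 kcal/mol too high.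

What does it cost to bring the two molecules into the shape of the saddle point? The electronic distortion energy of partner A at B3LYP-D3(BJ)/def2-SVP in the gas phase, 14.1 kcal/mol, is smaller than that of partner B, 51.1 kcal/mol. The contact itself brings an electronic interaction energy of -67.1 kcal/mol between the two distorted partners at the transition state at B3LYP-D3(BJ)/def2-SVP in the gas phase.

Where does the proton stand? The computed structures have O7-H7 at 1.01 Å at the reactant end of the path and O7-H7 at 1.42 Å at the transition state. The forecast of 1.15 Å for O7-H7 came out 0.27 Å too short. On the receiving side, the optimised geometries have N6-H7 at 1.12 Å and N6-H7 at 1.02 Å at the product end of the path.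

And the carbon-oxygen contact? The path holds C5-O3 at 2.13 Å at the transition state and C5-O3 at 1.42 Å at the product end of the path. The blind forecast of 1.95 Å for C5-O3 at the transition state came out 0.18 Å too short.

How much charge has moved between the molecules? Charges are IAO charges and bond orders are Wiberg bond orders in the IAO basis, at B3LYP-D3(BJ)/def2-SVP. Partner A has given up 0.29 e of charge at the transition state, and partner B has taken up 0.29 e of charge at the transition state.

How far have the bonds come? The saddle point carries a bond order of 0.61 for N6-H7 at the transition state, a bond order of 0.20 for C5-O3 and a bond order of 0.26 for O7-H7. N6-H7 has covered 66% of the way to its product bond order, and O7-H7 has covered 67% of the way to its product bond order. C5-O3 has covered 22% of the way to its product bond order. The proton transfer is thus further ahead of C5-O3 formation than in the forecast, which had the two comparably advanced. The three forming and breaking bonds have made 52% of their change in bond order on average. The blind forecast that the transition state would be central holds: the saddle point is central.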